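On the left of `C[C:2](=[O:6])[N-:8][N+:7]#[C:4]c1ccccc1Cl>>C[c:2]1[o:6][c:4](-c2ccccc2Cl)[n:7][n:8]1`, an acetyl group sits on N8 and an ortho-chlorophenyl group sits on C4. The step drawn here, read from left to right, is a ring closure of an N-acyl nitrile imine to a 1,3,4-oxadiazole.

C2 is the carbonyl carbon of the acetyl group: it carries a methyl group, a double bond to O6 and a single bond to N8. O6 is bonded to C2 alone and carries no formal charge. N8 bears a formal negative charge and no hydrogen. Its neighbour N7 bears a formal positive charge and is joined to C4 by a triple bond. The two formal charges cancel, and the reactant is neutral overall. C4 has two neighbours as drawn: N7 and a carbon of the benzene ring. The chlorine stands on the ring carbon next to that one, and it is attached to no reacting atom.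

The reacting atoms form an open chain of five, in the order O6, C2, N8, N7, C4, with O6 at one end and C4 at the other. One bond forms, C4-O6, and it joins the two ends of that chain. No bond breaks as drawn, and no hydrogen moves. C2-O6 drops to a single bond. N8-C2 rises to a double bond. C4-N7, triple on the left, is a double bond on the right.

The product has a new five-membered ring in which O6 links C2 and C4, with the methyl group still on C2, the chlorophenyl group still on C4, and no formal charge left on either nitrogen.

Electronic energies in the gas phase, barriers from the reactant at its lowest located minimum; both levels on geometries from B3LYP-D3(BJ)/def2-SVP. This step's barrier reads 7.8 kcal/mol at B3LYP/def2-SVP and 6.6 kcal/mol at B3LYP-D3(BJ)/def2-SVP, a move by -1.2 kcal/mol. Eight of ten of the 97 steps of its class computed alike show a move between -1.2 kcal/mol and -0.8 kcal/mol, with a median of -1.1 kcal/mol: this step lies at the lower edge of that span. What to allow for on a next step of this class computed alike: 0.3 kcal/mol around the barrier at B3LYP/def2-SVP with the class's median added, as in eight of ten or more of these steps. This step's own sum, 6.7 kcal/mol, misses its barrier at B3LYP-D3(BJ)/def2-SVP by 0.1 kcal/mol: within the allowance; taken as it is, the barrier at B3LYP/def2-SVP misses that at B3LYP-D3(BJ)/def2-SVP by 1.2 kcal/mol; this step is one of the 97 steps counted.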